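Start with what sits on the reacting atoms in `C[Si](C)(C)[C:8](=[O:10])[CH:4]=[C:9]=[O:1].CO[C:7]#[CH:3]>>CO[c:7]1[c:9](=[O:1])[cH:4][c:8]([Si](C)(C)C)[o:10][cH:3]1`. On the left stand two molecules. In one, C9 is the ketene carbon, double-bonded to O1 and to C4; C4 carries a hydrogen and links C9 to C8, and C8 is a carbonyl carbon, double-bonded to O10 and bearing a trimethylsilyl group. The other is methoxyacetylene: C7 bears the methoxy group, C3 bears a hydrogen, and a triple bond joins them. As drawn, from left to right, this step is a [4+2] cycloaddition of an alpha-oxoketene with an alkyne to a 4H-pyran-4-one.

Which atoms find new partners? Two bonds form: O10-C3 and C9-C7. Does any bond break outright? None does. C3-C7 drops from a triple to a double bond, C4-C9 drops to a single bond, O10-C8 drops to a single bond, and C8-C4 rises to a double bond. And what is the product? It is a single molecule, with a ring that runs O10, C3, C7, C9, C4, C8 and closes on O10. That ring has six members, one of them an oxygen. In it, C9 bears O1 as a ketone oxygen between C4 and C7, the carbon with the methoxy group; C3 and C8, the carbon with the trimethylsilyl group, flank O10.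

The geometries come from B3LYP-D3(BJ)/def2-SVP and stay the same at both levels; each reaction energy is taken between the separate, relaxed molecules of the two sides; the comparison is of electronic energies in the gas phase. This step's reaction energy reads -64.4 kcal/mol at B3LYP/def2-SVP and -70.6 kcal/mol at B3LYP-D3(BJ)/def2-SVP; that is a shift of -6.2 kcal/mol. In this class, with 277 steps counted, the median shift is -6.0 kcal/mol, with eight of ten between -7.2 kcal/mol and -4.8 kcal/mol; among those counted, this step lies inside that span. Given a further step of the class, the estimate of the reaction energy at B3LYP-D3(BJ)/def2-SVP is the value at B3LYP/def2-SVP less 6.0 kcal/mol, usually to within 1.2 kcal/mol (how far the span above reaches from its median); that margin is on the change of level alone. Applied to this step, the rule turns -64.4 kcal/mol into -70.4 kcal/mol (less 6.0 kcal/mol); at B3LYP-D3(BJ)/def2-SVP the calculation gives -70.6 kcal/mol; the difference, 0.2 kcal/mol, is inside the margin.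

How often such an estimate holds was counted on some computed cases of the class; for further cases it may hold less often.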